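At the reactant end of the path, before any bond has started to change, the molecule is the left-hand side of this reaction: `CCCc1ccc[c:6]([N+:2]#[C-:3])c1>>CCCc1ccc[c:6]([C:3]#[N:2])c1`.

As drawn, from left to right, this step is a rearrangement of an isocyanide to a nitrile.

What does the left-hand structure hold? A benzene ring of six carbons carries two substituents. On C6 sits the isocyano group, attached through N2, with C3 as its terminal atom. N2 and C3 are joined by a triple bond. As drawn, N2 has a formal positive charge and C3 a formal negative charge. C3 has N2 as its sole neighbour and bears no hydrogen.

What stands next to the reacting atoms? The two ring carbons bonded to C6 each bear a hydrogen and carry no substituent. One of these two is bonded in turn to the ring carbon that holds the propyl group, an unbranched chain of three carbons. So the propyl group stands meta to C6, with one ring carbon between them. Of the six ring carbons, four bear a hydrogen and two bear a substituent.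

What does the right-hand structure hold? The ring and the propyl group are drawn as on the left, in the same positions. On C6 now sits the cyano group, attached through C3, with N2 as its terminal atom. C3 and N2 are again joined by a triple bond. This structure carries no formal charges. Both sides contain the same atoms, so the two structures are isomers and nothing enters or leaves.

Which bonds change between the two structures? Two bonds stand on the list. C6-N2 breaks. C6-C3 forms. One bond forms and one breaks, both at C6, and both in the same step.

What becomes of the two atoms attached to the ring? They stay joined to each other on both sides of the arrow, and the attachment to C6 passes from N2 to C3. The order of atoms along the substituent is reversed: ring carbon, nitrogen, carbon on the left; ring carbon, carbon, nitrogen on the right.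

A bond's progress is the share made of its change in Wiberg bond order from end to end of the path; the energies, electronic, in the gas phase, at B3LYP-D3(BJ)/def2-SVP, count from the minimum at the reactant end of the path.

This step's barrier is 42.1 kcal/mol and its reaction energy -19.3 kcal/mol.

At the saddle point C6-C3 measures 1.64 Å (bond order 0.69) and C6-N2 measures 1.79 Å (bond order 0.44).

The 195 steps of its class, computed alike, have a median of 61% for how far the two forming and breaking bonds have come at the saddle point, and eight of ten lie between 53% and 62%; here it is 61% on the mean: this step lies at that median.

Three classes, computed alike and ordered by their median reaction energies, each with that median and, behind it, the median of how far the bonds have come at its saddle points: a Diels-Alder reaction, 3,848 steps: -34.9 kcal/mol, 35%; this step's class, 195 steps: -19.3 kcal/mol, 61%; a loss of carbon monoxide from a furan-2,3-dione to an alpha-oxoketene, 158 steps: +18.8 kcal/mol, 69%.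

Within 8 points of the median of this step's class: there lie eight of ten or more of its steps, and so much a next step of the class has to allow for.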